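Start with the drawing: `CC(C)(C)[C:9]#[N+:8][S-:1].C[C:6]1=[CH:4]C1>>CC(C)(C)[C:9]1=[N:8][S:1][C@:6]2(C)C[C@H:4]12`. C9 carries a tert-butyl group, N8 stands between C9 and S1, and S1 is the bare end of the chain. On the other side, C6 carries a methyl group, C4 carries a single hydrogen, and a double bond joins the two. That double bond lies in a three-membered ring.

As drawn, from left to right, this step is a 1,3-dipolar cycloaddition of a nitrile sulfide to an alkene.

Partner A is `CC(C)(C)[C:9]#[N+:8][S-:1]`, which bears S1, N8 and C9, and partner B is `C[C:6]1=[CH:4]C1`, which bears C4 and C6. Two bonds form, C9-C4 and S1-C6, while C4-C6 drops to a single bond and C9-N8 drops from a triple to a double bond.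

From these structures the forecaster judged both partners reactive. It expected the barrier to come mainly from the cost of bringing two molecules together. The forecaster reasoned that the carbon end of partner A would bond more tightly than the sulfur end. C4 should be the easier site to reach, since it carries no methyl group. S1 would have to reach C6, the carbon with the methyl group, and the forecaster thought that this bond would trail. So C9-C4 should be further along than S1-C6 at the transition state. The forecaster expected a carbon-carbon distance near the usual value for a forming bond. It expected a clearly longer sulfur-carbon distance, because even the finished sulfur-carbon bond should be long.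

Now the saddle point. The optimised structure, with a single imaginary frequency of 331i cm-1, has 2.36 Å for C9-C4 and 2.86 Å for S1-C6 at the transition state. The forecast of 2.20 Å for C9-C4 was 0.16 Å too short, and the forecast of 2.58 Å for S1-C6 was 0.28 Å too short. The closed ring has a C9-C4 distance of 1.50 Å at the product end of the path and an S1-C6 distance of 1.83 Å.

Charges are IAO charges and bond orders are Wiberg bond orders in the IAO basis, at B3LYP-D3(BJ)/def2-SVP. How far has each new bond come at this point? The bond order of C9-C4 at the transition state, 0.20, and that of S1-C6, 0.18, are about the same. On the balance between the two: the blind forecast that C9-C4 would be further along than S1-C6 at the transition state does not hold: C9-C4 and S1-C6 are about equally far along at the transition state. The bonds already in place show a bond order of 2.26 for C9-N8 at the transition state and a bond order of 1.67 for C4-C6. The two forming bonds have made 19% of their change in bond order on average. In the calculation, the transition state is early, and the path runs in one stage.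

Which partner gives up electrons? Partner A has given up 0.04 e of charge at the transition state, and partner B has taken up 0.04 e of charge at the transition state. Turning to the orbitals, the gap from the HOMO of partner A to the LUMO of partner B at B3LYP-D3(BJ)/def2-SVP, 6.1 eV, is smaller than the gap from the HOMO of partner B to the LUMO of partner A at B3LYP-D3(BJ)/def2-SVP, 6.5 eV.

Next come the energies. Barriers are counted from the separated molecules; unless something else is named they are given in free energy (low modes after Grimme, 1 atm), in the gas phase, at ωB97M-V/def2-TZVP//B3LYP-D3(BJ)/def2-SVP. What does it cost to bend each partner into shape? The electronic distortion energy of partner A at B3LYP-D3(BJ)/def2-SVP in the gas phase, 9.0 kcal/mol, is larger than that of partner B, 5.5 kcal/mol. Set against that cost is an electronic interaction energy of -13.4 kcal/mol between the two distorted partners at the transition state at B3LYP-D3(BJ)/def2-SVP in the gas phase.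

How high is the climb? The calculation arrives at a barrier of 18.7 kcal/mol in free energy (low modes after Grimme, 1 atm) above the separated molecules at ωB97M-V/def2-TZVP//B3LYP-D3(BJ)/def2-SVP in the gas phase. The blind forecast of 14.0 kcal/mol for the barrier in free energy (low modes after Grimme, 1 atm) above the separated molecules at ωB97M-V/def2-TZVP//B3LYP-D3(BJ)/def2-SVP in the gas phase was 4.7 kcal/mol too low. The step ends with a -57.6 kcal/mol reaction energy in free energy (low modes after Grimme, 1 atm) between the separate, relaxed molecules of the two sides at ωB97M-V/def2-TZVP//B3LYP-D3(BJ)/def2-SVP in the gas phase.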